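`CC1(C)CC[CH:3]([S@:4](C)=[O:1])[CH2:9]C1`

Ring carbon C3 of the reactant bears one hydrogen and a methylsulfinyl group, attached through sulfur S4, whose oxygen is O1; the neighbouring ring carbon C9 is a methylene carbon, and H9 is one of its two hydrogens: `CC1(C)CC[CH:3]([S@:4](C)=[O:1])[CH2:9]C1>>C[S:4][OH:1].CC1(C)CC[CH:3]=[CH:9]C1`. As drawn, from left to right, this step is a sulfoxide syn elimination. The reactant is a six-membered carbocycle with two methyl groups on one quaternary ring carbon. One methylene group separates that carbon from C9, and two methylene groups separate it from C3. S4 is drawn as a stereocentre. In the same step, H9 passes from carbon to oxygen, with H9-C9 breaking and H9-O1 forming, and C3-S4 breaks, which detaches the sulfur group from the ring. S4-O1 drops to a single bond, C9-C3 rises to a double bond, and C3 and C9 each bear one hydrogen in the cyclohexene `CC1(C)C[CH:9]=[CH:3]CC1`. The other product, `C[S:4][OH:1]`, is an open-chain molecule with the new H9-O1 bond, a hydroxyl group on S4. Electronic energies in the gas phase, barriers from the reactant at its lowest located minimum; both levels on geometries from B3LYP-D3(BJ)/def2-SVP. At B3LYP-D3(BJ)/def2-SVP this step's barrier is 28.2 kcal/mol, at ωB97M-V/def2-TZVP 40.3 kcal/mol: a move by +12.1 kcal/mol. The moves of 121 steps computed alike in its class have the median +12.1 kcal/mol; between +10.0 kcal/mol and +14.5 kcal/mol fall eight of ten moves: this step lies inside that span. For a next step computed alike, put the ωB97M-V/def2-TZVP barrier at the B3LYP-D3(BJ)/def2-SVP barrier plus the class's median, allowance 2.4 kcal/mol: it held in eight of ten or more of these steps. With no median added, this step's two barriers, 28.2 kcal/mol and 40.3 kcal/mol, are 12.1 kcal/mol apart; the median puts the sum at 40.3 kcal/mol, a distance of 0.0 kcal/mol: within the allowance. None of the 121 steps counted is this step.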